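`Cc1[nH]nc(C(N)=O)[c:1]1[NH:3][C:2](=[O:5])[c:6]1ccc(Br)cc1C`
`OC[C@H]1O[C@@H](n2cnc3c2ncn[c:10]3[NH:9][C:7]([C@H]2C[C@H]3CC[C@@H]2C3)=[O:8])[C@H](O)[C@@H]1O`
`Cc1cccc[c:16]1[NH:14][C:15](=[O:12])[C:17](c1c[nH]c2ccccc12)=[O:18]`

We begin with what flanks each amide, and on the left of the board a pyrazole ring holds the nitrogen N3 through its ring carbon C1, while a phenyl ring holds the carbonyl carbon C2 through C6. That phenyl ring carries a methyl group beside C6 and a bromine opposite it; the pyrazole carries a methyl group and a primary amide of its own. We draw it as `Cc1[nH]nc(C(N)=O)[c:1]1[NH:3][C:2](=[O:5])[c:6]1ccc(Br)cc1C`, compound P.

In the middle of the board a purine ring holds the nitrogen N9 through C10, and a sugar ring hangs from the far side of that purine. The carbonyl carbon C7 carries a bridged bicyclic cage of saturated carbons, a norbornane skeleton. We draw it as `OC[C@H]1O[C@@H](n2cnc3c2ncn[c:10]3[NH:9][C:7]([C@H]2C[C@H]3CC[C@@H]2C3)=[O:8])[C@H](O)[C@@H]1O`, compound Q.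

On the right a phenyl ring with a methyl group beside C16 holds the nitrogen N14. The carbonyl carbon C15 is bonded to a second carbonyl carbon, C17, and that ketone carbon leads on to an indole ring. We draw it as `Cc1cccc[c:16]1[NH:14][C:15](=[O:12])[C:17](c1c[nH]c2ccccc12)=[O:18]`, compound R.

In each the step is a turn about the carbon-nitrogen bond of an N-aryl amide. All three amides keep a hydrogen on nitrogen, and we label that nitrogen in each drawing. Energies and structures were computed with a neural network potential named OrbMol v2. How do the barriers rank? Energies are gas-phase electronic energy, counted from the starting minimum.

On the left of the board we climb to a saddle point 17.5 kcal/mol above the start for compound P. A single starting conformer stands behind each barrier. The side of O5 of compound P is held by C1 in the first minimum and by H3 in the second minimum. C2-N3 of compound P reads 1.44 Å at the transition state, against 1.36 Å in the first minimum and 1.37 Å in the second minimum. A turn about C6-C2 of compound P comes with the motion, and N3-C1 of compound P turns as well on the way. The end of compound P lies 3.1 kcal/mol above the start.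

Moving to the middle, we write down a barrier of 11.6 kcal/mol for compound Q. The side of O8 of compound Q is held by H9 in the first minimum and by C10 in the second minimum. At the transition state C7-N9 of compound Q comes to 1.46 Å; it is 1.40 Å in the first minimum and 1.40 Å in the second minimum. The second minimum of compound Q sits 3.5 kcal/mol above the first.

On the right we write a 22.9 kcal/mol barrier for compound R. C16 and H14 of compound R trade places: C16 is on the side of O12 in the first minimum, H14 in the second minimum. C15-N14 of compound R reads 1.43 Å at the transition state, against 1.35 Å in the first minimum and 1.36 Å in the second minimum. Here H14 sits on N14 and O18 sits on the ketone carbon C17, and we chalk a dotted line between them. The contact H14···O18 of compound R is 2.1 Å in the first minimum, 3.5 Å at the saddle point and 3.8 Å in the second minimum. The group joined through C16-N14 of compound R turns as well, and the group joined through C15-C17 of compound R turns as well. The step of compound R ends 5.6 kcal/mol above its start.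

The potential imitates ωB97M-V with def2-TZVPD. We sketch each path as one curve from start to end. Each molecule has one computed saddle point here, and others may exist. The sugar ring on the purine, the primary amide on the pyrazole and the indole beyond C17 stay on the board as well. These molecules differ in more than the groups beside the axis. We now line up the three numbers side by side. The barriers rise in the order compound Q, compound P, compound R.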